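Let us begin at the reactant end of the path, with every bond still as the left side of this reaction draws it: `CC/[CH:8]=[N+:9](/C)[O-:5].CC/[CH:1]=[CH:3]/C=O>>CC[C@@H:8]1[N:9](C)[O:5][C@@H:3](C=O)[C@@H:1]1CC`. The step drawn here, read from left to right, is a 1,3-dipolar cycloaddition of a nitrone to an alkene.

Read the left side with me. In `CC/[CH:8]=[N+:9](/C)[O-:5]` you have C8, which carries an ethyl group and one hydrogen, joined by a double bond to N9. N9 carries a methyl group and O5, with a positive formal charge on N9 and a negative one on O5. In `CC/[CH:1]=[CH:3]/C=O` you have C1, with its ethyl group, joined by a double bond to C3, and C3 carries the formyl group.

Now read the right side, `CC[C@H:1]1[C@H:3](C=O)[O:5][N:9](C)[C@H:8]1CC`. You see a ring of five atoms: C8, N9, O5, C3 and C1. Two bonds form to close it, C8-C1 and O5-C3. C8-N9 drops to a single bond. C1-C3 drops to a single bond. The formal charges on N9 and O5 are gone from the drawing. The formyl group stays on C3, and the ethyl groups stay on C1 and C8. The path you are going to follow runs through an endo transition state, with the formyl group s-cis to the reacting C1-C3 double bond.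

Two conventions hold for everything that comes. The level is B3LYP-D3(BJ)/def2-SVP in the gas phase, the energies are given in electronic energy and a barrier is counted from the complex of the two partners, unless something else is named. Charges are IAO charges and bond orders are Wiberg bond orders in the IAO basis.

Take the pair C8 and C1, and the pair O5 and C3. In the calculation, once 26% of the stretch of the path in which the bonds change lies behind, the electronic energy at B3LYP-D3(BJ)/def2-SVP in the gas phase has come to 11.6 kcal/mol above the complex of the two partners; C8-C1 measures 2.32 Å (bond order 0.21), O5-C3 measures 2.48 Å (0.11).

Where does the transition state lie? The transition state lies at 45% of the stretch of the path in which the bonds change. How far have the two forming bonds come there, on the scale of bond order? At the transition state the two forming bonds stand, on average, at 39% of their change in bond order; under 40% counts as early and over 60% as late, so it is early; the per cent of the stretch measures something else, the place on the way. Which of the two has come further at that point? C8-C1 is further along than O5-C3 at the transition state.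

How high does the energy stand there? The climb comes out as a 15.2 kcal/mol barrier in electronic energy above the complex of the two partners at B3LYP-D3(BJ)/def2-SVP in the gas phase. Beside it stands a 19.4 kcal/mol barrier in electronic energy above the complex of the two partners at ωB97M-V/def2-TZVP//B3LYP-D3(BJ)/def2-SVP in the gas phase.

Do the two new bonds change together or one after the other? Along the path O5-C3 lags behind C8-C1. Along the path the bonds change in one stage. And where along the stretch does each of them reach the middle of its change? C8-C1 has made half of its change by 44% of the stretch of the path in which the bonds change, and O5-C3 has made half of its change by 69% of that stretch.

Now look at C8-C1 and O5-C3 again. In the calculation, once 100% of the stretch of the path in which the bonds change lies behind, the electronic energy at B3LYP-D3(BJ)/def2-SVP in the gas phase has come to 6.2 kcal/mol below the complex of the two partners; C8-C1 measures 1.57 Å (bond order 0.94), O5-C3 measures 1.53 Å (0.86). From the point at 100% of that stretch the energy has 7.9 kcal/mol yet to fall to the minimum at the product end of the path. The calculation assigns the step a -14.1 kcal/mol reaction energy in electronic energy between the minima at the two ends of the path at B3LYP-D3(BJ)/def2-SVP in the gas phase.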